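`C[S:5]C(F)(F)F.COc1ccc([C:1](=[O:8])[O:6][OH:3])cc1`

The bonds to be made are S5-O3 and H3-O8, and the bonds to be broken are O3-H3 and O3-O6, in the reaction `C[S:5]C(F)(F)F.COc1ccc([C:1](=[O:8])[O:6][OH:3])cc1>>C[S@:5](C(F)(F)F)=[O:3].COc1ccc([C:1]([OH:8])=[O:6])cc1`. The step drawn here, read from left to right, is an oxidation of a sulfide or thiophene at sulfur by a peracid. The sulfide is `C[S:5]C(F)(F)F`, methyl trifluoromethyl sulfide. Its sulfur atom S5 carries two carbon substituents, a methyl group and a trifluoromethyl group, whose carbon bears three fluorine atoms, and S5 has no bond to oxygen in this molecule. The peracid is `COc1ccc([C:1](=[O:8])[O:6][OH:3])cc1`, a peroxybenzoic acid. Its six-membered benzene ring carries a methoxy group and, in the para position, the peracid group. C1 stands outside the ring and is bonded to one ring carbon. C1 also bears O8 through a double bond and O6 through a single bond. O6 is bonded to O3, and O3 bears H3. Three oxygen atoms of the peracid take part in the reaction: O3, O6 and O8. The oxygen of the methoxy group does not, and the ring, the methyl group and the trifluoromethyl group keep all their bonds. No atom carries a formal charge on either side of the reaction as drawn. S5-O3 forms, and the peroxide bond O3-O6 breaks, which parts O3 from the rest of the peracid. O3-H3 breaks and H3-O8 forms, giving H3 a new partner on the carbonyl oxygen O8. In the same step C1-O8 drops to a single bond and O6-C1 rises to a double bond. New on the right are the sulfoxide `C[S@@:5](=[O:3])C(F)(F)F`, in which S5 bears O3 by a double bond as drawn and has one defined configuration, and the carboxylic acid `COc1ccc([C:1](=[O:6])[OH:8])cc1`, in which O8 bears the former H3. Both barriers count from the separated molecules, at B3LYP-D3(BJ)/def2-SVP, with geometries and harmonic frequencies of that level, as ideal gases at 298.15 K and 1 atm each; in this class two molecules meet at the saddle point. The Gibbs free energy of activation is the electronic barrier plus the changes in zero-point energy and thermal enthalpy, plus the entropy term, which is minus the temperature times the change in entropy. 13.2 kcal/mol in electronic energy, 23.6 kcal/mol in free energy: a correction of +10.4 kcal/mol. By itself the entropy term is +11.0 kcal/mol: two molecules that moved freely are one unit at the saddle point, and that motion is now vibration. In the 69 reactions counted for this class the median correction is +10.5 kcal/mol, four in five from +9.8 kcal/mol to +11.9 kcal/mol; here it lies inside that range. A margin of 1.4 kcal/mol around the electronic barrier plus 10.5 kcal/mol took in at least four in five of these reactions: keep it for a further reaction. Here: 23.7 kcal/mol by the sum, 23.6 kcal/mol by the calculation: 0.1 kcal/mol apart, inside the margin.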